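`[CH:3]#[N+:5][CH2-:2].C[C:4]#[C:1]c1ccccc1F>>C[C:4]1=[C:1](c2ccccc2F)[CH:3]=[N:5][CH2:2]1`

`C[C:3]#[N+:5][CH2-:2].C[C:4]#[C:1]c1ccccc1F>>C[C:3]1=[N:5][CH2:2][C:4](C)=[C:1]1c1ccccc1F`

As drawn, from left to right, either reaction is a 1,3-dipolar cycloaddition of a nitrile ylide to an alkyne.

The alkyne is the same in both reactions: a carbon-carbon triple bond between C1 and C4, with a methyl group on C4 and, on C1, a benzene ring that carries fluorine on the ring carbon next to the point of attachment. The core of the nitrile ylide is the same too: C3 is triple-bonded to N5, which bears the positive charge, and N5 is joined to C2, a methylene carbon with the negative charge. In the hydrogen member C3 carries a hydrogen; in the methyl member it carries a methyl group. That is the one change, and it sits directly on an atom that gains a bond. Two bonds form in each reaction: C3-C1 and C2-C4. No bond breaks outright. C1-C4 drops to a double bond, and the carbon-nitrogen triple bond of the ylide ends up double. Each product is an uncharged five-membered ring of four carbons and one nitrogen. The ring keeps the methyl group on C4 and the fluorinated benzene ring on C1, and C3 bears a hydrogen in the hydrogen member's product and a methyl group in the methyl member's.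

Each structure is the one optimised in the gas phase, with the solvent model added by a single-point calculation; electronic energy and the level B3LYP-D3(BJ)/def2-SVP apply to every barrier here; the zero of both barriers is the separated molecules; gaps of 1.0 kcal/mol or less are left uncalled. In the gas phase, the hydrogen member has a barrier of 8.7 kcal/mol and the methyl member one of 5.2 kcal/mol; between the two lies a gap of 3.5 kcal/mol, the methyl member being the lower. For the hydrogen member the barrier in a conductor-like polarizable continuum model of toluene is 9.8 kcal/mol, for the methyl member it is 6.3 kcal/mol; between the two lies a gap of 3.5 kcal/mol, the methyl member being the lower. The hydrogen member's barrier moves by +1.1 kcal/mol from the gas phase to the conductor-like model of toluene, the methyl member's by +1.1 kcal/mol; the gap, the methyl member's barrier less the hydrogen member's, stays at -3.5 kcal/mol: unchanged to the tenth. Over 136 counted pairs, made of 153 reactions of this class, by size, the median move is 1.0 kcal/mol for a barrier and 0.3 kcal/mol for a gap, and eight gaps of ten move by 0.5 kcal/mol or less; among the 99 pairs with a called gap in the gas phase the order is the same in the conductor-like model of toluene for 94, the other way round for none and too close to call for 5; the count takes in this pair too. For a further pair of this class, the estimate of the gap in the conductor-like model of toluene is the gap in the gas phase, to within 0.5 kcal/mol in eight cases of ten; the barriers themselves move at least twice as far: 1.0 kcal/mol in the median against 0.3 kcal/mol; none of these numbers says how accurate the continuum model is. The gap of this pair moves by 0.0 kcal/mol, which lies within the 0.5 kcal/mol that covers eight cases of ten; the pair's order holds: the methyl member has the lower barrier in the gas phase and in the conductor-like model of toluene.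

How often such an estimate holds was counted on some computed cases of the class; for further cases it may hold less often.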